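Start with what you can read off the drawing: `C[O:5][CH:8](C)/[C:4](C)=[C:3](/C)N>>C[O:5][C:3](C)(N)/[C:4](C)=[CH:8]/C`. What sits where? C3 carries a methyl group and an amino group, and C4 carries a methyl group. C8 carries a methyl group, a hydrogen and the oxygen O5, and O5 carries a methyl group of its own. Now set the hydrogen member beside it: `C/[C:3](N)=[C:4](\C)[CH:8](C)[OH:5]`. You find a hydrogen on O5 in that place, and every other group stays as it was.

What happens in this step? O5 leaves C8 and joins C3: C3-O5 forms and C8-O5 breaks. C4-C3 drops to a single bond, and C8-C4 rises to a double bond. At the transition state the reacting atoms form a ring of four atoms. You will notice that the group we changed sits directly on O5, the atom that both gains a bond and loses one.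

What might you say from the structures alone? The forecaster pictured O5 bridging C3 and C8 at the transition state. It reasoned that a methyl group on O5 would have to be pushed out of the way of the methyl groups on those two carbons, while a hydrogen would need almost no room. It reasoned that the hydrogen on O5 could lean toward the nitrogen on C3 and soak up charge. It judged the help that a methyl group might give a partly negative oxygen to be a minor correction. The forecaster expected the hydrogen member to have the lower barrier, and it guessed the size of the gap as well.

Energies are given in electronic energy at ωB97M-V/def2-TZVP//B3LYP-D3(BJ)/def2-SVP in the gas phase, unless something else is named, and a barrier is counted from the minimum at the reactant end of the path. The blind forecast that the hydrogen member would have the lower barrier does not hold: the barrier in electronic energy above the minimum at the reactant end of the path at ωB97M-V/def2-TZVP//B3LYP-D3(BJ)/def2-SVP in the gas phase for the methyl member, 55.5 kcal/mol, is lower than that for the hydrogen member, 57.2 kcal/mol. Now the size of the gap. The blind forecast of 2.0 kcal/mol for the gap by which the hydrogen member would lie below the other, both barriers taken in electronic energy above the minimum at the reactant end of the path at ωB97M-V/def2-TZVP//B3LYP-D3(BJ)/def2-SVP in the gas phase, came out 3.7 kcal/mol too large.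

How far apart do the two members sit? In the calculation, the barrier in electronic energy above the minimum at the reactant end of the path at ωB97M-V/def2-TZVP//B3LYP-D3(BJ)/def2-SVP in the gas phase of the methyl member lies 1.7 kcal/mol below that of the hydrogen member.

Now look inside the two transition states. Charges are IAO charges and bond orders are Wiberg bond orders in the IAO basis, at B3LYP-D3(BJ)/def2-SVP. O5 carries the change, so take the bond it is making. C3-O5 at the transition state of the methyl member, 2.41 Å, is longer than that bond at the transition state of the hydrogen member, 2.32 Å. And the bond it is leaving? C8-O5 at the transition state of the hydrogen member, 2.21 Å, is shorter than that bond at the transition state of the methyl member, 2.27 Å. Within each member, you can compare the two: at the transition state of the methyl member, C3-O5 is less advanced than C8-O5, and at the transition state of the hydrogen member, C3-O5 is less advanced than C8-O5. Where on the path do you stand at these points? The transition state is central in both members.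

What about O5 itself? The charge on O5 at the transition state of the methyl member, -0.66 e, is more positive than that at the transition state of the hydrogen member, -0.84 e. And the carbons on either side of it? The two members are about the same in the charge on C3 and the charge on C8, all at the transition state.

Where does the step end? The reaction energy in electronic energy between the minima at the two ends of the path at ωB97M-V/def2-TZVP//B3LYP-D3(BJ)/def2-SVP in the gas phase for the hydrogen member, -2.1 kcal/mol, is lower than that for the methyl member, -0.7 kcal/mol.

And the C3-O5 distance at the transition state: does it go along with the barrier here?

In this pair the lower barrier in electronic energy above the minimum at the reactant end of the path at ωB97M-V/def2-TZVP//B3LYP-D3(BJ)/def2-SVP in the gas phase goes with the longer C3-O5 distance at the transition state.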